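Which bonds are made and broken when `C[Si](C)(C)[C-:1]([CH:3]=[CH2:4])[N+:8]#[C:9]C>>C[Si](C)(C)[C:1]1=[CH:3][CH2:4][C:9](C)=[N:8]1` runs from left to right, and what barrier belongs to this step?

One bond has to be made, C9-C4, and no bond breaks outright; the other changes lie in the order of bonds already present. The step drawn here, read from left to right, is a 1,5-electrocyclisation of a C-vinyl nitrile ylide.

The reactant `[CH2:4]=[CH:3][C-:1]([N+:8]#[C:9]C)[Si](C)(C)C` is an open chain with two formal charges. C1 carries the negative charge and has three substituents: the trimethylsilyl group, the vinyl group through C3, and N8. N8 carries the positive charge and is joined to C1 by a single bond and to C9 by a triple bond. C9 bears a methyl group. Five atoms lie in a row: C4, C3, C1, N8, C9. The two ends of this row are C4, a methylene end, and C9, and these are the atoms that become bonded.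

In the same step, C3-C4 drops to a single bond, C1-C3 rises to a double bond, and C9-N8 drops to a double bond. C1-N8 is drawn as a single bond on both sides. Every hydrogen stays on its atom.

The product `C[C:9]1=[N:8][C:1]([Si](C)(C)C)=[CH:3][CH2:4]1` is neutral, with both formal charges gone, and holds a new five-membered ring of four carbons and one nitrogen, with the trimethylsilyl group on C1 and the methyl group on C9.

Both barriers are electronic energies in the gas phase, counted from the reactant at its lowest located minimum, on geometries from B3LYP-D3(BJ)/def2-SVP. -3.6 kcal/mol: by so much this step's barrier moves from B3LYP-D3(BJ)/def2-SVP, 14.9 kcal/mol, to ωB97M-V/def2-TZVP, 11.3 kcal/mol. Eight of ten of the 66 steps of its class computed alike show a move between -3.4 kcal/mol and -2.2 kcal/mol, with a median of -2.7 kcal/mol: this step lies under the lower end of that span. A next step of this class computed alike: its barrier at B3LYP-D3(BJ)/def2-SVP plus the class's median, give or take 0.7 kcal/mol, is what to expect at ωB97M-V/def2-TZVP: it held in eight of ten or more of these steps. On this step itself 14.9 kcal/mol with the median added gives 12.2 kcal/mol, 0.9 kcal/mol from the 11.3 kcal/mol at ωB97M-V/def2-TZVP: outside that allowance; with nothing added the two barriers lie 3.6 kcal/mol apart; this step is one of the 66 steps counted.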